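The first thought on seeing `N#CC[C@@H:1]([CH3:7])[O:5][CH:4]=[O:9]>>N#CC[CH:1]=[CH2:7].[O:5]=[CH:4][OH:9]` would be of a hydrogen passed across a ring of atoms as a carbon-oxygen bond gives way. The step drawn here, read from left to right, is an ester pyrolysis (syn elimination of an acid from a carboxylic or carbonic ester).

The drawing fixes the cast. C1 bears the methyl carbon C7, a cyanomethyl group and the ester oxygen O5. O5 is joined to the formyl carbon C4, whose carbonyl oxygen is O9. Read around from C1, the chain runs through C7, H7, O9, C4 and O5 and back to C1, so a ring closes. H7 starts on C7 and ends on O9: H7-O9 forms, and H7-C7 and C1-O5 break. C7-C1 rises to a double bond in `C=CCC#N`. In `[O:5]=[CH:4][OH:9]`, O5-C4 rises to a double bond and C4-O9 drops to a single bond.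

The forecaster inferred a slow step that would need strong heating. It reasoned that the secondary carbon C1 would stabilise the partial positive charge developing as C1-O5 stretched. It reasoned that the cyano group one carbon away would slightly counteract that effect. The forecaster judged that the two effects would largely cancel. The terminal alkene was thought to offer no extra driving force. The forecaster concluded that the barrier would lie close to that of a plain secondary alkyl formate. The forecaster pictured C1-O5 as clearly stretched at the transition state and H7-O9 as a forming bond of intermediate length. It assumed a step close to thermoneutral, and it inferred that the transition state would sit near the middle of the path.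

What the calculation adds begins with the energy. Energies are given in electronic energy at ωB97X-D/def2-SVP//B3LYP-D3(BJ)/def2-SVP in the gas phase, unless something else is named, and a barrier is counted from the reactant at its lowest located minimum. A preliminary check concerns the surroundings, through two continuum models. Going from the gas phase to the SMD (solvation model based on density) continuum model of acetonitrile at B3LYP-D3(BJ)/def2-SVP, in electronic energy, moves the barrier, counted from the reactant at its lowest located minimum, by 0.2 kcal/mol, which counts as about the same. Going from the gas phase to the SMD (solvation model based on density) continuum model of toluene at B3LYP-D3(BJ)/def2-SVP, in electronic energy, moves the barrier, counted from the reactant at its lowest located minimum, by 0.0 kcal/mol, which counts as about the same. The next matter is the spread across density functionals, with one set of geometries. With the saddle point and the minima on both sides kept as optimised at B3LYP-D3(BJ)/def2-SVP, the barrier in electronic energy above the reactant at its lowest located minimum in the gas phase comes to 48.8 kcal/mol at B3LYP-D3(BJ)/def2-SVP, 51.5 kcal/mol at B3LYP/6-31G(d), 55.6 kcal/mol at M06-2X/def2-TZVP, 51.0 kcal/mol at PBE0-D3(BJ)/def2-SVP and 53.9 kcal/mol at ωB97X-D/def2-SVP. The blind forecast of 44.0 kcal/mol for the barrier in electronic energy above the reactant at its lowest located minimum at ωB97X-D/def2-SVP//B3LYP-D3(BJ)/def2-SVP in the gas phase was 9.9 kcal/mol too low.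

The structure of the saddle point comes next, beginning with the motion that carries the system across it. The transition state carries a single imaginary frequency of 1379i cm-1, and the path has a single stage. Of the stretching of the three forming and breaking bonds in the imaginary mode, H7-O9 makes up 51%, and of the stretching of the three forming and breaking bonds in the imaginary mode, H7-C7 makes up 48%. Of the stretching of the three forming and breaking bonds in the imaginary mode, C1-O5 makes up 1%.

The distances can now be taken one bond at a time, beginning with the carbon-oxygen bond of the ester. The optimised structures have C1-O5 measuring 1.45 Å at the reactant end of the path and C1-O5 measuring 2.04 Å at the transition state. The forecast of 2.00 Å for C1-O5 was 0.04 Å too short, which counts as a hit. The migrating hydrogen comes next, on its carbon side. Here the calculation has H7-C7 measuring 1.10 Å at the reactant end of the path and H7-C7 measuring 1.32 Å at the transition state. On its oxygen side, the path closes on H7-O9 measuring 0.98 Å at the product end of the path, and the saddle region has H7-O9 measuring 1.31 Å at the transition state. The forecast of 1.30 Å for H7-O9 was 0.01 Å too short, which counts as a hit.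

Distances alone leave open how the electrons are shared among these atoms, so the analysis turns to the bonding. The charges are IAO charges and the bond orders are of Wiberg's kind, in the IAO basis, at B3LYP-D3(BJ)/def2-SVP. Among the three drawn bonds, the optimised saddle point has H7-O9 with a bond order of 0.36 at the transition state, H7-C7 with a bond order of 0.47 and C1-O5 with a bond order of 0.33. The bond order of H7-C7 at the transition state, 0.47, is larger than that of C1-O5, 0.33. The heavy atoms of the ring carry C7-C1 with a bond order of 1.38 at the transition state, O5-C4 with a bond order of 1.48 and C4-O9 with a bond order of 1.45.

Charges are read here beside the same atom in the reactant. The ester oxygen has a charge of -0.34 e on O5 at the reactant end of the path and a charge of -0.47 e on O5 at the transition state. The migrating hydrogen has a charge of 0.15 e on H7 at the reactant end of the path and a charge of 0.28 e on H7 at the transition state.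

There remains the position of the saddle point along the path. H7-O9 has covered 46% of the way to its product bond order; H7-C7 has covered 53% of the way to its product bond order; C1-O5 has covered 63% of the way to its product bond order. On average the three forming and breaking bonds stand at 54% of their change in bond order, with a synchronicity of 0.91 at the transition state. The blind forecast that the transition state would be central holds: this is a central transition state.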